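First thought on seeing `O(CCCCC)C(=O)N1N=C([N:3]=[N:4][C@@H:1]1CCC)CCC.O=C1c2ccccc2C([N:5]1[O:2])=O>>O(C(N1N=C(CCC)[N:3]=[N:4][C:1]1CCC)=O)CCCCC.C1([N:5](C(c2c1cccc2)=O)[OH:2])=O`: the oxygen radical O2 takes H1 off C1. The forecaster saw the structures, the changing bonds, the method and the questions, but no number. Read left to right, the step is a hydrogen atom transfer to the phthalimide N-oxyl radical.

The substrate is a six-membered ring of four nitrogens and two carbons, with an ester group on one ring nitrogen and a propyl chain on each ring carbon. In the reactants H1 sits on C1, a ring carbon bonded to N4, to the nitrogen with the ester group and to a propyl chain. N4 is drawn double-bonded to N3 on both sides of the reaction. O2 sits on N5, the nitrogen flanked by the two carbonyl groups of the phthalimide oxyl. In the product C1 has lost H1 and is drawn as a radical, while O2 carries the former H1 and stays bonded to N5.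

The forecaster reasoned that C1 should be unusually activated. It pictured the radical left at C1 spreading over nearly the whole ring. The forecaster argued that the ring would gain cyclic conjugation from this. The C1-H1 bond should therefore be much weaker than an ordinary bond of its kind next to nitrogen, and the step should clearly give off energy. The forecaster thought the ester group would temper the polar help somewhat. It reasoned that H1 would line up with the pi system of the ring, so that little reorganization should be needed. The forecaster expected an intrinsic cost of oxyl transfers to make up part of the barrier. It judged that a step giving off energy should have a somewhat early transition state. The forecaster expected C1-H1 to be stretched only moderately and H1-O2 to be long at that point.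

Now to the calculation. The scale is gas-phase electronic energy, from the partners' complex. Both geometries and energies were obtained with OrbMol v2, a neural network potential. The potential was fitted to ωB97M-V with def2-TZVPD. A small network taught on like steps at the potential's target DFT level corrected the electronic energies.

The hydrogen transfer costs a 20.4 kcal/mol barrier. The blind guess of 7.0 kcal/mol for the barrier came out 13.4 kcal/mol too low. The step as a whole comes with a -23.1 kcal/mol reaction energy, from the first minimum to the last, with the products together as one complex. The barrier counts from a single conformer and arrangement of the partners, and a lower one is not ruled out.

Next come the bonds around the reacting atoms. The substrate ring has N4-C1 of length 1.48 Å at the start of the path, N4-C1 measuring 1.43 Å in the transition state and N4-C1 measuring 1.30 Å at the path's product end. Its nitrogen-nitrogen link has N3-N4 measuring 1.24 Å at the start of the path, N3-N4 measuring 1.24 Å in the transition state and N3-N4 measuring 1.36 Å at the product end of the path. The phthalimide oxyl has an N5-O2 separation of 1.25 Å in the path's first minimum, N5-O2 measuring 1.31 Å in the transition state and N5-O2 measuring 1.36 Å at the product end of the path.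

That leaves the two bonds to the moving hydrogen. On the carbon side the computation returns C1-H1 measuring 1.09 Å at the path's reactant end and C1-H1 measuring 1.25 Å at the saddle point. The guess of 1.25 Å for C1-H1 turned out right to the printed digit. The oxygen side has H1-O2 of length 0.99 Å at the product end of the path and H1-O2 measuring 1.33 Å at the saddle point. The guess of 1.30 Å for H1-O2 proved 0.03 Å too short. Zero-point energy is missing from the electronic energies, and a hydrogen moves in this step. A hydrogen bond that is not drawn joins the former H1 to N4 at the end.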